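I keep meeting several numbers for one saddle point: which of them is "the barrier" of this step?

Start with the bonds in `C[C:5]#[N+:1][S-:4].CO[C:2]1=[CH:8]CCC1=O>>CO[C@@:2]12C(=O)CC[C@@H:8]1[C:5](C)=[N:1][S:4]2`: C5-C8 and S4-C2 form. C8-C2 drops to a single bond, and C5-N1 is drawn triple on the left and double on the right. As drawn, from left to right, this step is a 1,3-dipolar cycloaddition of a nitrile sulfide to an alkene. In the nitrile sulfide, C5 carries the methyl group, N1 bears the formal positive charge and S4 the negative one. In the ring partner, C2 carries the methoxy group and stands next to the ketone carbon, while C8 carries one hydrogen.

So there are two things to ask. Which kind of energy are we quoting, and from which starting point do we count?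

Let us fix a reference. Barriers are counted from the separated molecules; unless something else is named they are given in electronic energy, in the gas phase, at ωB97M-V/def2-TZVP//B3LYP-D3(BJ)/def2-SVP. Counted that way, the calculation finds a barrier of 8.3 kcal/mol in electronic energy above the separated molecules at ωB97M-V/def2-TZVP//B3LYP-D3(BJ)/def2-SVP in the gas phase.

Now walk through the kinds of energy. Zero-point energy enters next, and the calculation arrives at a barrier of 9.4 kcal/mol in electronic energy with zero-point energy above the separated molecules at ωB97M-V/def2-TZVP//B3LYP-D3(BJ)/def2-SVP in the gas phase. Enthalpy comes then, with a barrier of 8.9 kcal/mol in enthalpy above the separated molecules at ωB97M-V/def2-TZVP//B3LYP-D3(BJ)/def2-SVP in the gas phase.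

The free energy of activation is the difference in Gibbs free energy between the transition state and the starting point of the count. The harmonic treatment gives a barrier of 21.5 kcal/mol in free energy (harmonic, 1 atm) above the separated molecules at ωB97M-V/def2-TZVP//B3LYP-D3(BJ)/def2-SVP in the gas phase. Treating the low modes after Grimme gives a barrier of 21.8 kcal/mol in free energy (low modes after Grimme, 1 atm) above the separated molecules at ωB97M-V/def2-TZVP//B3LYP-D3(BJ)/def2-SVP in the gas phase. The standard state is the final setting: with the low modes after Grimme the calculation has a barrier of 19.9 kcal/mol in free energy (low modes after Grimme, 1 M) above the separated molecules at ωB97M-V/def2-TZVP//B3LYP-D3(BJ)/def2-SVP in the gas phase, and with the harmonic treatment it has a barrier of 19.6 kcal/mol in free energy (harmonic, 1 M) above the separated molecules at ωB97M-V/def2-TZVP//B3LYP-D3(BJ)/def2-SVP in the gas phase.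

Now move the starting point. The two partners also form a complex, a minimum at the reactant end of the path. Counted from there, the calculation has a barrier of 14.3 kcal/mol in electronic energy above the complex of the two partners at ωB97M-V/def2-TZVP//B3LYP-D3(BJ)/def2-SVP in the gas phase. With the low modes after Grimme, the same saddle point stands at a barrier of 16.1 kcal/mol in free energy (low modes after Grimme, 1 atm) above the complex of the two partners at ωB97M-V/def2-TZVP//B3LYP-D3(BJ)/def2-SVP in the gas phase.

How far apart do the two starting points lie on the smaller basis? Counted from the complex of the two partners the barrier in electronic energy at B3LYP-D3(BJ)/def2-SVP in the gas phase is 9.3 kcal/mol higher than counted from the separated molecules. The depth of the complex is no sharp number here: in a double-zeta basis close partners borrow each other's basis functions, and that lowers both the complex and the transition state by a few kcal/mol against the separated molecules.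

And where does the step lead? The path has a -27.7 kcal/mol reaction energy in electronic energy between the minima at the two ends of the path at B3LYP-D3(BJ)/def2-SVP in the gas phase. The step has a -37.1 kcal/mol reaction energy in electronic energy between the minima at the two ends of the path at ωB97M-V/def2-TZVP//B3LYP-D3(BJ)/def2-SVP in the gas phase.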